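`C=CC=[C:7]=[NH+:3][O-:2]`

A: Start with the ring in which the bonds change: O2, N3 and C7, a ring of three atoms. In the reactant `C=CC=[C:7]=[NH+:3][O-:2]` the oxygen O2 carries the negative formal charge and is bonded to N3 alone. N3 carries the positive formal charge and a hydrogen, and it is joined to C7 by a drawn double bond.

B: And C7 holds a second double bond, to the carbon chain that ends in a vinyl group. What does the product look like?

A: The product is `C=C/C=[C:7]1\[O:2][NH:3]1`. The bond C7-O2 forms, so the three atoms close into a ring. N3-C7 drops to a single bond. The formal charges on N3 and O2 are gone, and the chain keeps its double bond to C7.

B: N3-O2 is drawn single on both sides, so I leave it alone. That gives one bond to watch, C7-O2. My questions: where on the path does the transition state lie, how high is it, and how long is C7-O2 at the two ends of the stretch in which the bonds change?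

A: Two conventions, then we walk. On energies: unless something else is named, an energy here is an electronic energy at B3LYP-D3(BJ)/def2-SVP in the gas phase, and a barrier is counted from the minimum at the reactant end of the path. On the electronic measures: the charges are IAO charges and the bond orders are of Wiberg's kind, in the IAO basis.

B: Good. Does the path pause anywhere on the way to the ring?

A: In the calculation, the path runs in one stage.

B: Then look at the oxygen and the carbon near the start of the stretch. How close are they there, and what is the energy?

A: The computed path shows that at 1% of the stretch of the path in which the bonds change the electronic energy at B3LYP-D3(BJ)/def2-SVP in the gas phase is 36.8 kcal/mol above the minimum at the reactant end of the path, with C7-O2 at 1.95 Å (bond order 0.42).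

B: Now the saddle point itself. Where is it?

A: Measured along the same stretch, the transition state lies at 9% of the stretch of the path in which the bonds change. And judged by how far the bond changes have come, the transition state is early.

B: Its height?

A: The calculation finds a barrier in electronic energy above the minimum at the reactant end of the path at B3LYP-D3(BJ)/def2-SVP in the gas phase that comes to 37.4 kcal/mol. A single-point energy on the same geometry gives a barrier in electronic energy above the minimum at the reactant end of the path at ωB97M-V/def2-TZVP//B3LYP-D3(BJ)/def2-SVP in the gas phase that comes to 33.0 kcal/mol.

B: Beyond the saddle point, the thing to follow is still the order of the new bond. Where does it pass its midpoint?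

A: By the bond orders, C7-O2 is half changed at 39% of the stretch of the path in which the bonds change.

B: Then go on to the product end. What I want to see there is the closed ring: the length of C7-O2, its order, and where the energy stands against the open reactant.

A: Close to the end of the stretch, at 96% of the stretch of the path in which the bonds change the electronic energy at B3LYP-D3(BJ)/def2-SVP in the gas phase is 3.7 kcal/mol below the minimum at the reactant end of the path, with C7-O2 at 1.40 Å (bond order 1.00).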